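`Cl[C:5]1=[CH:1][CH2:7][CH2:2]1>>Cl[C:5]([CH:1]=[CH2:7])=[CH2:2]`

`CC(C)(C)[C:5]1=[CH:1][CH2:7][CH2:2]1>>CC(C)(C)[C:5]([CH:1]=[CH2:7])=[CH2:2]`

The pair shown is made of two reactions of a single class: each time, from left to right as drawn, an electrocyclic ring opening of a cyclobutene.

One change separates the two structures: the chloro member has a chlorine atom on C5 where the tert-butyl member has a tert-butyl group. Left-hand side, both members: a four-membered carbon ring of C5, C1, C7 and C2, with its double bond between C1 and C5. Right-hand side, both members: an open chain of four carbons, in the order C2, C5, C1, C7. Bond changes, the same in both: C7-C2 breaks, so the ring is gone. C5-C2 rises to a double bond, and so does C7-C1. C1-C5 drops to a single bond. Note on the group: it sits on C5 on both sides, a ring atom on the left and an inner chain atom on the right. C5 is itself an atom whose bonds change, and it is next to C2, one end of the broken bond.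

The reaction energies compared are electronic ones, from the single level B3LYP-D3(BJ)/def2-SVP; both reaction energies are defined alike: the difference between the reactant and the product, each at its lowest located minimum, with the left-hand side subtracted; in the solvent model no structure is relaxed again: reactants and products stand as optimised in the gas phase; lower means more negative or less positive, and a lower member is named only where the two differ by more than 1.0 kcal/mol.

Taken in the gas phase, the reaction energy is -9.4 kcal/mol in the chloro member's case and -4.6 kcal/mol in the tert-butyl member's: the chloro member is lower in reaction energy by 4.8 kcal/mol.

The chloro member has a reaction energy of -10.1 kcal/mol in a conductor-like polarizable continuum model of acetonitrile, the tert-butyl member one of -5.4 kcal/mol; the difference comes to 4.7 kcal/mol, and the lower value belongs to the chloro member.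

On paper, the tert-butyl member's reaction forwards and the chloro member's backwards add up to an exchange, whose energy is the tert-butyl member's reaction energy less the chloro member's.

As the medium changes, the chloro member's reaction energy shifts by -0.7 kcal/mol, the tert-butyl member's by -0.8 kcal/mol: the difference goes from +4.8 kcal/mol to +4.7 kcal/mol, a change of 0.1 kcal/mol.

The count for this class covers 177 pairs built from 120 reactions: the median shift of a reaction energy is 0.6 kcal/mol in size, the median change of a difference 0.3 kcal/mol; eight in ten differences change by 0.7 kcal/mol or less; a lower member can be named in the gas phase in 114 pairs: in the conductor-like model of acetonitrile the same member is lower in 107, the other in none, and the call is too close in 7; the pairs counted for the class include this pair.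

In the case of one more pair from this class, take the difference as it stands in the gas phase and use that value in the conductor-like model of acetonitrile: eight pairs out of ten stay within 0.7 kcal/mol; the lower member stays the lower in 107 of 114 pairs that can be ranked; a difference changes by 0.3 kcal/mol in the median, a reaction energy on its own shifts by 0.6 kcal/mol: at least twice as much; the accuracy of the continuum model is not what these counts test.

The rule, applied to this pair, misses by 0.1 kcal/mol, within the 0.7 kcal/mol allowed; the ranking is the same both times: the chloro member lies lower in the gas phase and in the conductor-like model of acetonitrile.

How often such an estimate holds was counted on some computed cases of the class; for further cases it may hold less often.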